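`C[C:6]1=[C:8](N)[N:2]=[CH:1]C1`

Question: which bonds change in this step, and what barrier does it carry? A methyl group sits on C6, an amino group on C8 and one hydrogen on C1 in the step `C[C:6]1=[C:8](N)[N:2]=[CH:1]C1>>C[C:6]12C[CH:1]1[N:2]=[C:8]2N`. A carbon-carbon bond forms, a carbon-nitrogen single bond becomes a double bond, a carbon-carbon double bond becomes a single bond and a carbon-nitrogen double bond becomes a single bond: this step and the other members of its class, steps that start from one molecule, taken from a public data set and computed anew, share this pattern of bonds. Membership goes by the changing bonds and by which of them share an atom, not by what else the molecule bears; the largest member has 10 non-hydrogen atoms. The reactant `C[C:6]1=[C:8](N)[N:2]=[CH:1]C1` is one five-membered ring of C6, C8, N2, C1 and a methylene carbon that links C1 to C6. Its two double bonds are C8-C6 and C1-N2, and they are joined through the single bond C8-N2. C6 and C1 are unbonded ring atoms on either side of the methylene carbon. In the step, the new bond C6-C1 forms across the ring. C8-C6 drops to a single bond, C8-N2 rises to a double bond and C1-N2 drops to a single bond. The product `C[C:6]12C[CH:1]1[N:2]=[C:8]2N` has two new rings that share C6-C1: a three-membered ring of C6, C1 and the methylene carbon, and a four-membered ring of C6, C1, N2 and C8. C6 now bears four carbon neighbours, C1 bears one hydrogen and three ring neighbours, and C8 bears the amino group beside its double bond to N2. Gas phase, electronic energies, barriers from the minimum at the reactant end of the path; the geometries come from B3LYP-D3(BJ)/def2-SVP. 66.1 kcal/mol at B3LYP-D3(BJ)/def2-SVP, 65.4 kcal/mol at ωB97M-V/def2-TZVP: this step's barrier moves by -0.7 kcal/mol between the two. Of its class 289 steps are computed alike: for them that move has a median of -0.8 kcal/mol, and eight of ten lie between -3.4 kcal/mol and +0.7 kcal/mol: this step lies inside that span. The class's median move, -0.8 kcal/mol, is smaller than the allowance, so it is the allowance that counts; for a next step computed alike expect the barrier at ωB97M-V/def2-TZVP within 2.6 kcal/mol of its barrier at B3LYP-D3(BJ)/def2-SVP plus the class's median: it held in eight of ten or more of these steps. Taken as it is, this step's barrier at B3LYP-D3(BJ)/def2-SVP misses the one at ωB97M-V/def2-TZVP by 0.7 kcal/mol; with the median added the sum reads 65.3 kcal/mol and misses by 0.1 kcal/mol: within the allowance. This step is one of the 289 steps counted.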